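In `Cl[C:2]([CH:9]=[C:1]=[O:4])=[O:5].C[C:6](CF)=[O:8]>>C[C@:6]1(CF)[O:5][C:2](Cl)=[CH:9][C:1](=[O:4])[O:8]1`, the bonds to make are O5-C6 and C1-O8, and no two atoms bonded on the left come apart on the right. As drawn, from left to right, this step is a [4+2] cycloaddition of an alpha-oxoketene with a carbonyl compound to a 1,3-dioxin-4-one.

The left-hand molecule, `[O:4]=[C:1]=[CH:9][C:2](=[O:5])Cl`, is a ketene carrying an acid chloride. C2 is the acid chloride carbon, with its chlorine and a double bond to O5. C2 is joined to C9, a carbon with one hydrogen, and C9 is double-bonded to C1, the ketene carbon, whose other double bond goes to O4. The partner, `C[C:6](=[O:8])CF`, is fluoroacetone: a ketone whose carbonyl carbon C6 has O8 double-bonded to it and carries a methyl group and a fluoromethyl group.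

The product, `C[C@@:6]1(CF)[O:8][C:1](=[O:4])[CH:9]=[C:2](Cl)[O:5]1`, has a six-membered ring. O5-C2 drops to a single bond, and C6-O8 drops to a single bond. C9-C1 drops to a single bond, and C2-C9 rises to a double bond. On the product side, the chlorine stands on C2, a ring alkene carbon, and C1 is a ring carbonyl carbon with O4 outside the ring. C6 stands between O5 and O8 and is a stereocentre, bearing the methyl and fluoromethyl groups.

Each reaction energy is taken between the separate, relaxed molecules of the two sides; electronic energies in the gas phase are used throughout; both levels are run on one set of geometries, from B3LYP-D3(BJ)/def2-SVP. This step's reaction energy is -21.2 kcal/mol at M06-2X/def2-TZVP and -19.2 kcal/mol at ωB97M-V/def2-TZVP: a shift of +2.0 kcal/mol. Over 473 counted steps of this class, the median shift is +1.9 kcal/mol, with eight of ten between +1.2 kcal/mol and +2.5 kcal/mol; this step, one of those counted, lies inside that span. As to a further step of the class, add 1.9 kcal/mol to its reaction energy at M06-2X/def2-TZVP to estimate the one at ωB97M-V/def2-TZVP, with a margin of 0.7 kcal/mol (how far the span above reaches from its median); the margin is on the shift between the two levels alone, not on how accurate either level is. Applied to this step, the rule turns -21.2 kcal/mol into -19.3 kcal/mol (plus 1.9 kcal/mol); the value computed at ωB97M-V/def2-TZVP is -19.2 kcal/mol, a gap of 0.1 kcal/mol, inside the margin.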